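`Clc1ccc([Se@@:1]([CH2:6][CH3:8])=[O:7])cc1`

What has to be made and broken at H8-O7, H8-C8 and C6-Se1 when this reaction runs: `Clc1ccc([Se@@:1]([CH2:6][CH3:8])=[O:7])cc1>>[CH2:8]=[CH2:6].Clc1ccc([Se:1][OH:7])cc1`?

As drawn, from left to right, this step is a selenoxide syn elimination.

Let us take those three bonds in turn, and then two further bonds that belong with them. H8-O7 is the new bond: H8 is bonded to C8 on the left of the arrow and to O7 on the right. H8-C8 breaks. C6-Se1 breaks as well, and this cuts the ethyl group away from selenium. C8-C6 rises to a double bond, and Se1-O7 drops to a single bond. That is every change at the named atoms.

Now take the starting molecule, `[CH3:8][CH2:6][Se@@:1](=[O:7])c1ccc(Cl)cc1`, and read what stands on each of those atoms. Start at Se1. It carries three groups as drawn: a benzene ring, the ethyl group through C6, and the oxygen O7 through a drawn double bond. The benzene ring has a chlorine atom para to Se1, and ring and chlorine stand unchanged on both sides of the arrow. The drawing also marks Se1 as a stereocentre, a mark that is gone on the right. O7 is bonded to Se1 alone and carries no hydrogen. C6 is the methylene carbon of the ethyl group, bonded to Se1 and C8, and it carries two hydrogens. C8 is the methyl end, bonded to C6, and it carries three hydrogens, of which H8 is the one that moves. Along the chain from H8 we meet C8, C6, Se1 and O7, and the new bond H8-O7 joins the two ends of that chain.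

The right side holds two molecules. C8 and C6 make up ethene, `[CH2:8]=[CH2:6]`, with its new double bond. In `[OH:7][Se:1]c1ccc(Cl)cc1`, Se1 now bears the benzene ring and O7, and O7 bears the former H8 as a new hydroxyl group.

Both barriers count from the reactant at its lowest located minimum, at B3LYP-D3(BJ)/def2-SVP in the gas phase, with geometries and harmonic frequencies of that level; in this class one molecule passes through the saddle point. Added here is the change in zero-point energy, the energy that a molecule's vibrations keep even at absolute zero. In electronic energy 18.9 kcal/mol, with zero-point energy 15.6 kcal/mol: this reaction's correction comes to -3.3 kcal/mol. 69 reactions counted for the class: a median correction of -3.6 kcal/mol, four in five between -3.9 kcal/mol and -3.3 kcal/mol. Taking 3.6 kcal/mol off the electronic barrier of each of these reactions gave the one with zero-point energy to within 0.3 kcal/mol in at least four cases in five: the margin to keep. Here: 18.9 kcal/mol less 3.6 kcal/mol leaves 15.3 kcal/mol, against 15.6 kcal/mol computed: 0.3 kcal/mol apart, inside the margin. B3LYP-D3(BJ)/def2-SVP puts this step's electronic barrier too low: on the same geometries ωB97M-V/def2-TZVP gives 26.7 kcal/mol.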